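Question: what does putting two methyl groups on the amide nitrogen of the dienophile do to the barrier of this cycloaddition with a bromodiene?

In the diene `[CH2:3]=[CH:4][C:6](=[CH2:2])Br` bromine sits on C6, and C6 is bonded to C2 and C4. In the dienophiles `[CH2:1]=[CH:7]C(N)=O` and `[CH2:1]=[CH:7]C(=O)N(C)C` the amide group sits on C7, and C7 is doubly bonded to C1. The new bonds C2-C7 and C3-C1 close a ring of six carbon atoms, so the group stands on an atom that gains a bond. The change itself sits on the nitrogen, two bonds from C7: the nitrogen is bound to the carbonyl carbon, that carbon is bound to C7, and the nitrogen carries two hydrogens in the carbamoyl member and two methyl groups in the dimethylcarbamoyl member.

The forecaster reasoned that a nitrogen with two methyl groups would feed the carbonyl with more electron density than one with two hydrogens. It reasoned that the alkene would then be less activated and the barrier would be raised. The forecaster thought that the methyl groups would also twist the amide out of conjugation with the alkene. Extra contact between those methyl groups and the diene was expected to offset only part of this penalty. The forecaster concluded that the carbamoyl member would have the lower barrier and put a definite size on the gap.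

What follows is electronic energy at ωB97M-V/def2-TZVP on geometries from B3LYP-D3(BJ)/def2-SVP in the gas phase wherever nothing else is named, with each barrier counted from the separated molecules. On the order of the two members, the blind forecast that the carbamoyl member would have the lower barrier does not hold: the barrier in electronic energy above the separated molecules at ωB97M-V/def2-TZVP//B3LYP-D3(BJ)/def2-SVP in the gas phase for the carbamoyl member, 16.4 kcal/mol, is higher than that for the dimethylcarbamoyl member, 15.3 kcal/mol. The blind forecast of 1.5 kcal/mol for the gap by which the carbamoyl member would lie below the other, both barriers taken in electronic energy above the separated molecules at ωB97M-V/def2-TZVP//B3LYP-D3(BJ)/def2-SVP in the gas phase, came out 2.6 kcal/mol too large. Put as one number, the barrier in electronic energy above the separated molecules at ωB97M-V/def2-TZVP//B3LYP-D3(BJ)/def2-SVP in the gas phase of the dimethylcarbamoyl member lies 1.1 kcal/mol below that of the carbamoyl member.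

The next question is how the two transition states compare. The bonds to ask about are C2-C7, at the carbon that carries the group, and then C3-C1 at the other end of the dienophile. The bond orders are of Wiberg's kind, in the IAO basis and the charges are IAO charges, at B3LYP-D3(BJ)/def2-SVP. The two members are about the same in the mean share of their change in bond order that the two forming bonds have made, the charge on C3, the charge on C2, the charge on C1, the charge on C7 and the synchronicity, all at the transition state. The transition state is early in both members.

At the end of the step stands the product ring, and the reaction energy in electronic energy between the separate, relaxed molecules of the two sides at ωB97M-V/def2-TZVP//B3LYP-D3(BJ)/def2-SVP in the gas phase for the carbamoyl member, -48.4 kcal/mol, and that for the dimethylcarbamoyl member, -49.2 kcal/mol, are about the same. A final look goes to the method that supplied the geometries, where the barrier in electronic energy above the separated molecules at B3LYP-D3(BJ)/def2-SVP in the gas phase for the dimethylcarbamoyl member, 8.8 kcal/mol, is lower than that for the carbamoyl member, 10.0 kcal/mol.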